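What happens to the atoms in this step, and how far does its barrier depend on the kind of calculation?

Start with the groups that sit on and next to the reacting atoms, as drawn in `C[C:6](=[O:2])[N:7](C)[Si:9](C)(C)c1ccco1>>C/[C:6]([O:2][Si:9](C)(C)c1ccco1)=[N:7]\C`. The step drawn here, read from left to right, is a 1,3-shift of a silyl group from nitrogen to oxygen. The reactant is an amide in which C6 carries a methyl group, a double bond to O2 and a single bond to N7. N7 has no hydrogen: it bears a methyl group, C6 and Si9. Si9 has four substituents: N7, two methyl groups and a furan ring, joined through the ring carbon next to the ring oxygen. That furan is a five-membered ring with one oxygen atom, and this ring oxygen is a different atom from O2. The atoms Si9, N7, C6 and O2 form an unbroken chain, with N7 and O2 both bonded to C6, and every change in the step lies along this chain. The Si9-N7 bond breaks. A new bond, Si9-O2, forms. The C6-O2 bond drops to a single bond, and N7-C6 rises to a double bond. The methyl group on C6, the methyl group on N7, the two methyl groups on Si9 and the furan ring all stay on their atoms, and the bonds inside the ring stay as drawn. The product, `C/[N:7]=[C:6](\C)[O:2][Si:9](C)(C)c1ccco1`, is an imidate: O2 now bears Si9, N7 now bears its methyl group and the double bond to C6, and Si9 has O2 as its fourth substituent.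

Geometries from B3LYP-D3(BJ)/def2-SVP; on them electronic energies in the gas phase, barriers from the reactant at its lowest located minimum. This step's barrier is 15.8 kcal/mol at M06-2X/def2-TZVP and 14.9 kcal/mol at ωB97M-V/def2-TZVP: it moves by -0.9 kcal/mol. Over 92 steps of the class, computed alike, that change has a median of -1.3 kcal/mol; its middle eight tenths run from -1.7 kcal/mol to -0.8 kcal/mol: this step lies inside that span. A next step of this class computed alike: its barrier at M06-2X/def2-TZVP plus the class's median, give or take 0.5 kcal/mol, is what to expect at ωB97M-V/def2-TZVP: it held in eight of ten or more of these steps. On this step itself 15.8 kcal/mol with the median added gives 14.5 kcal/mol, 0.4 kcal/mol from the 14.9 kcal/mol at ωB97M-V/def2-TZVP: within that allowance; without the median added the miss is 0.9 kcal/mol; this step is itself among the 92 steps counted.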